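`N#C[C:1]#[N+:8][O-:2].C[C:6]1=[CH:7]CCCC1=O`

What does putting a chloro group on C6 in place of the methyl group do to this ring-forming step?

Let us start with that one change. The methyl member pairs `N#CC#[N+][O-]` with `C[C:6]1=[CH:7]CCCC1=O`, the chloro member pairs the same partner with `O=C1CCC[CH:7]=[C:6]1Cl`, and the two ring molecules differ only in the group on C6. Here is the labelled reaction of the methyl member: `N#C[C:1]#[N+:8][O-:2].C[C:6]1=[CH:7]CCCC1=O>>C[C@:6]12C(=O)CCC[C@H:7]1[O:2][N:8]=[C:1]2C#N`. In the partner, C1 carries the cyano group and is triply bonded to N8, which has the positive formal charge, and O2 on N8 has the negative one. The other molecule has a six-membered ring with a ketone, and its double bond runs from C6, next to the ketone carbon, to C7. Two bonds form: C1-C6 and O2-C7. C6-C7 drops to a single bond, C1-N8 drops to a double bond, and the reacting atoms form a ring of five atoms. The varied group sits directly on an atom that gains a bond.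

That leaves three questions. How high is the barrier in each member? What happens at C6 and at C7 in the transition state? Where does each step end?

What follows is electronic energy at ωB97M-V/def2-TZVP on geometries from B3LYP-D3(BJ)/def2-SVP in the gas phase wherever nothing else is named, with each barrier counted from the separated molecules. The calculation finds that from the methyl member to the chloro member the barrier in electronic energy above the separated molecules at ωB97M-V/def2-TZVP//B3LYP-D3(BJ)/def2-SVP in the gas phase goes up by 1.4 kcal/mol, from 12.7 kcal/mol to 14.1 kcal/mol.

The group stands on C6. The bond to look at next is C1-C6. In the optimised structures, C1-C6 at the transition state of the chloro member, 2.22 Å, is shorter than that bond at the transition state of the methyl member, 2.26 Å. The other forming bond ends on C7, one atom away from the group. Its distances at the two saddle points come next: O2-C7 at the transition state of the methyl member, 2.30 Å, is longer than that bond at the transition state of the chloro member, 2.23 Å.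

Lengths are one measure and bond orders are another: bond orders are Wiberg bond orders in the IAO basis, at B3LYP-D3(BJ)/def2-SVP. Placing the two transition states on the path, the transition state is early in both members. Looking inside the chloro member, at the transition state of the chloro member, C1-C6 and O2-C7 are about equally far along. The two members are about the same in the mean share of their change in bond order that the two forming bonds have made and the synchronicity, all at the transition state.

The step ends at `C[C@:6]12C(=O)CCC[C@H:7]1[O:2][N:8]=[C:1]2C#N` in the methyl member and at `N#C[C:1]1=[N:8][O:2][C@H:7]2CCCC(=O)[C@@:6]12Cl` in the chloro member, each with C1-C6 and O2-C7 in place. Computed over the whole step, the reaction energy in electronic energy between the separate, relaxed molecules of the two sides at ωB97M-V/def2-TZVP//B3LYP-D3(BJ)/def2-SVP in the gas phase for the methyl member, -47.6 kcal/mol, is lower than that for the chloro member, -45.3 kcal/mol. The two barriers also come from a second method, where the barrier in electronic energy above the separated molecules at B3LYP-D3(BJ)/def2-SVP in the gas phase for the methyl member, 9.4 kcal/mol, is lower than that for the chloro member, 10.7 kcal/mol.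

And the barrier and the O2-C7 distance at the transition state?

In this pair the lower barrier in electronic energy above the separated molecules at ωB97M-V/def2-TZVP//B3LYP-D3(BJ)/def2-SVP in the gas phase goes with the longer O2-C7 distance at the transition state.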